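What sits on the atoms that will react? The azide `Clc1ccc([N:8]=[N+:4]=[N-:1])cc1` is a chain of three nitrogens: N8 carries the chlorophenyl ring, N4 stands in the middle, and N1 is the terminal atom with no substituent. The alkene `CS(=O)(=O)[C:3](C)=[CH2:9]` has two unlike ends. C3 carries the methylsulfonyl group and a methyl group, and C9 is a methylene end.

Which bonds can form? N8 and N1 each need a carbon, and the alkene offers two. Two orientations are open. In the substituted carbon at substituted nitrogen path, `Clc1ccc([N:8]=[N+:4]=[N-:1])cc1.CS(=O)(=O)[C:3](C)=[CH2:9]>>CS(=O)(=O)[C@:3]1(C)[N:8](c2ccc(Cl)cc2)[N:4]=[N:1][CH2:9]1`, N8-C3 and N1-C9 form. In the substituted carbon at terminal nitrogen path, `Clc1ccc([N:8]=[N+:4]=[N-:1])cc1.CS(=O)(=O)[C:3](C)=[CH2:9]>>CS(=O)(=O)[C@:3]1(C)[N:1]=[N:4][N:8](c2ccc(Cl)cc2)[CH2:9]1`, N8-C9 and N1-C3 form. Each product is a five-membered ring of C3, C9 and the three nitrogens, and the two rings differ in which carbon stands next to N8. Both ways, C3-C9 drops to a single bond and so does N8-N4.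

Which orientation should have the lower barrier? The forecaster reasoned that the sulfonyl group would pull electron density from the double bond and lower its empty orbital. It reasoned that the azide's filled orbital would pair with that empty orbital. The forecaster thought that the empty orbital would lean toward C9 and, mistakenly, that the filled orbital would have its largest share on N1; in an azide that share lies on the substituted nitrogen, here N8. On that mistaken premise, the strongest bonding was expected between N1 and C9, and that pairing would force N8 onto C3. The forecaster judged that joining N8 to C3 would carry a penalty from the groups on both atoms, and it reasoned that this penalty would be deferred while that bond stayed long. The forecaster expected that the substituted carbon at substituted nitrogen path would have the lower barrier.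

Energies are given in electronic energy at ωB97M-V/def2-TZVP//B3LYP-D3(BJ)/def2-SVP in the gas phase and a barrier is counted from the separated molecules, unless something else is named. The blind forecast that the substituted carbon at substituted nitrogen path would have the lower barrier does not hold: the barrier in electronic energy above the separated molecules at ωB97M-V/def2-TZVP//B3LYP-D3(BJ)/def2-SVP in the gas phase on the substituted carbon at substituted nitrogen path, 18.0 kcal/mol, and that on the substituted carbon at terminal nitrogen path, 17.4 kcal/mol, are about the same.

How far have the new bonds come at each transition state? At each one the reacting atoms form a ring of five atoms. The charges are IAO charges and the bond orders are of Wiberg's kind, in the IAO basis, at B3LYP-D3(BJ)/def2-SVP. N8-C3 stands at 32% of its change in bond order at the transition state of the substituted carbon at substituted nitrogen path, and N1-C9 stands at 45% of its change in bond order. Turning to the other pairing, N8-C9 stands at 36% of its change in bond order at the transition state of the substituted carbon at terminal nitrogen path, and N1-C3 stands at 33% of its change in bond order. N8-C9 and N1-C3 are about equally far along at the transition state of the substituted carbon at terminal nitrogen path. As for the position on the path, the transition state is early in both paths.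

How do the two barriers stand against each other? Set side by side, the barrier in electronic energy above the separated molecules at ωB97M-V/def2-TZVP//B3LYP-D3(BJ)/def2-SVP in the gas phase of the substituted carbon at terminal nitrogen path and that of the substituted carbon at substituted nitrogen path lie 0.6 kcal/mol apart, which counts as about the same. On that gap, the substituted carbon at terminal nitrogen path and the substituted carbon at substituted nitrogen path lie too close to name a winner.

Where do the two transition states differ in charge? At the aryl-bearing nitrogen, the charge on N8 at the transition state of the substituted carbon at substituted nitrogen path, -0.18 e, and that at the transition state of the substituted carbon at terminal nitrogen path, -0.17 e, are about the same. For the terminal atom, the charge on N1 at the transition state of the substituted carbon at substituted nitrogen path, -0.14 e, is more positive than that at the transition state of the substituted carbon at terminal nitrogen path, -0.17 e. The substituted carbon shows C3 with a charge of -0.18 e at the transition state of the substituted carbon at substituted nitrogen path, beside C3 with a charge of -0.21 e at the transition state of the substituted carbon at terminal nitrogen path. The methylene end shows C9 with a charge of -0.28 e at the transition state of the substituted carbon at substituted nitrogen path, beside C9 with a charge of -0.24 e at the transition state of the substituted carbon at terminal nitrogen path.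

How do the two rings compare with the starting molecules? The reaction energy in electronic energy between the separate, relaxed molecules of the two sides at ωB97M-V/def2-TZVP//B3LYP-D3(BJ)/def2-SVP in the gas phase on the substituted carbon at terminal nitrogen path, -32.5 kcal/mol, is lower than that on the substituted carbon at substituted nitrogen path, -30.2 kcal/mol.

One question remains, on the level used for the geometries, and there the barrier in electronic energy above the separated molecules at B3LYP-D3(BJ)/def2-SVP in the gas phase on the substituted carbon at substituted nitrogen path, 9.6 kcal/mol, and that on the substituted carbon at terminal nitrogen path, 10.6 kcal/mol, are about the same.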